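Problem. Take the reaction `C[N:6]=[CH2:8].C=C(C)/[C:2](=[N:3]/[H])[NH2:7]>>C=C(C)[C:2]#[N:3].C[N:6]([CH3:8])[NH2:7]`, in which `[H]/N=C(\N)C(=C)C` hands a hydrogen and its amino group to `C=NC`. How high is the barrier, and what is the reaction energy? The convention for the answer comes next.

The energies are electronic energies at B3LYP-D3/TZVP in the gas phase, each side as the set optimised it, each molecule on its own: the energies and the saddle point come from the RGD1 data set, which assigned the saddle point to this reaction with a trained classifier and reports no path followed from it at a DFT level. Ours are the bond orders (Wiberg, IAO basis) and the IAO charges, at B3LYP-D3(BJ)/def2-SVP on the set's geometries.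

Solution. What has to be known at the beginning is which bonds change, and the drawn structures tell that. C8-H3 forms and N6-N7 forms. H3-N3 breaks and N7-C2 breaks. In the products a nitrile group stands where the amidine carbon and its imine nitrogen were, and the imine has become a hydrazine. The reacting atoms H3, N3, C2, N7, N6 and C8 form a ring of six atoms at the transition state.

What would one say about the height from the structures alone? The forecaster reasoned that C8 is the electrophilic end of the imine and should be a poor place for a proton-like H3. It reasoned that N6 and N7 both carry lone pairs and should repel each other on bonding. The forecaster thought that the amidine would give up a strong bond at C2. A very high barrier was expected on these grounds. For the hydrogen, the forecaster pictured H3 caught between its two partners, and it expected equal distances to C8 and to N3.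

How high is the climb? The saddle point stands at a barrier of 80.6 kcal/mol above the separate reactants. On this height, the blind forecast of 85.0 kcal/mol for the barrier lies 4.4 kcal/mol over the calculated value.

Where do the products stand? The two sides differ by a reaction energy that comes to 18.8 kcal/mol. The way back has a 61.8 kcal/mol reverse barrier above the separate products.

Where is the hydrogen in the ring? The optimised structure has C8-H3 at 1.19 Å at the transition state and H3-N3 at 1.57 Å. The forecast of 1.35 Å for C8-H3 is 0.16 Å longer than the calculated value. As for the bond to nitrogen, the forecast of 1.35 Å for H3-N3 is 0.22 Å shorter than the calculated value.

How far have the heavy atoms come? In bond orders, N6-N7 stands at 57% of its change in bond order, and N7-C2 stands at 22% of its change in bond order.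

The answer: a barrier of 80.6 kcal/mol above the separate reactants at B3LYP-D3/TZVP; a reaction energy of 18.8 kcal/mol at B3LYP-D3/TZVP.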